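`COC(=O)O[C@@H]1C[C@H:2]2[C:9](=O)[O:8][C@@H:5]1[CH:6]=[CH:7]2`

A: Two bonds have to break, C2-C9 and C5-O8: `COC(=O)O[C@@H]1C[C@H:2]2[C:9](=O)[O:8][C@@H:5]1[CH:6]=[CH:7]2>>O=[C:9]=[O:8].COC(=O)O[C@@H]1C[CH:2]=[CH:7][CH:6]=[CH:5]1`.

B: What links those atoms in the reactant?

A: Three bridges join C2 and C5: C9 with O8, C7 with C6, and two unlabelled carbons, one of which bears the carbonate group.

B: And the bonds that stay?

A: C2-C7 rises to a double bond, C6-C5 rises to a double bond, and C7-C6 drops to a single bond. O8-C9 rises to a double bond as well. The small molecule that departs is `O=C=O`, and the ring left behind is `COC(=O)O[C@H]1C=CC=CC1`.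

B: How do we class the step?

A: The step drawn here, read from left to right, is a retro-Diels-Alder loss of carbon dioxide from the bicyclic adduct of a 2-pyrone and an alkene.

B: How high is the saddle point, and how many answers does that question have?

A: The convention comes first: energies are given in electronic energy at ωB97M-V/def2-TZVP//B3LYP-D3(BJ)/def2-SVP in the gas phase, unless something else is named, and a barrier is counted from the reactant at its lowest located minimum.

B: And the number on that convention?

A: The calculation gives a barrier of 39.2 kcal/mol at ωB97M-V/def2-TZVP//B3LYP-D3(BJ)/def2-SVP in the gas phase, in electronic energy, above the reactant at its lowest located minimum.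

B: Now include zero-point energy.

A: The same saddle point then stands at a barrier of 36.7 kcal/mol at ωB97M-V/def2-TZVP//B3LYP-D3(BJ)/def2-SVP in the gas phase, in electronic energy with zero-point energy, above the reactant at its lowest located minimum.

B: Enthalpy next?

A: The enthalpy of activation is the enthalpy difference between the saddle point and the reactant, with the vibrational and thermal terms included. For this step it comes to a barrier of 37.1 kcal/mol at ωB97M-V/def2-TZVP//B3LYP-D3(BJ)/def2-SVP in the gas phase, in enthalpy, above the reactant at its lowest located minimum.

B: And free energy?

A: The harmonic treatment yields a barrier of 36.1 kcal/mol at ωB97M-V/def2-TZVP//B3LYP-D3(BJ)/def2-SVP in the gas phase, in free energy (harmonic, 1 atm), above the reactant at its lowest located minimum.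

B: On the level that supplied the geometries?

A: There, going from electronic energy to free energy (harmonic, 1 atm) at B3LYP-D3(BJ)/def2-SVP in the gas phase lowers the barrier, counted from the reactant at its lowest located minimum, by 3.1 kcal/mol.

B: What if the low modes are handled differently?

A: That treatment yields a barrier of 36.2 kcal/mol at ωB97M-V/def2-TZVP//B3LYP-D3(BJ)/def2-SVP in the gas phase, in free energy (low modes after Grimme, 1 atm), above the reactant at its lowest located minimum.

B: And the other standard state?

A: The harmonic figure becomes a barrier of 36.1 kcal/mol at ωB97M-V/def2-TZVP//B3LYP-D3(BJ)/def2-SVP in the gas phase, in free energy (harmonic, 1 M), above the reactant at its lowest located minimum. The low-mode figure becomes a barrier of 36.2 kcal/mol at ωB97M-V/def2-TZVP//B3LYP-D3(BJ)/def2-SVP in the gas phase, in free energy (low modes after Grimme, 1 M), above the reactant at its lowest located minimum.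

B: Now hold the geometries and change the method.

A: Keeping the structures of the saddle point and of the minima on both sides as B3LYP-D3(BJ)/def2-SVP gave them, the barrier in electronic energy above the reactant at its lowest located minimum in the gas phase is 32.3 kcal/mol at B3LYP-D3(BJ)/def2-SVP, 31.3 kcal/mol at B3LYP-D3(BJ)/6-31G(d), 39.9 kcal/mol at M06-2X/def2-TZVP and 39.2 kcal/mol at ωB97M-V/def2-TZVP.

B: What does a change of basis alone do?

A: For that change, going from B3LYP-D3(BJ)/def2-SVP to B3LYP-D3(BJ)/6-31G(d)//B3LYP-D3(BJ)/def2-SVP, in electronic energy in the gas phase, moves the barrier, counted from the reactant at its lowest located minimum, by 1.0 kcal/mol, which counts as about the same.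

B: And a change of functional and basis?

A: In that case, going from B3LYP-D3(BJ)/def2-SVP to M06-2X/def2-TZVP//B3LYP-D3(BJ)/def2-SVP, in electronic energy in the gas phase, raises the barrier, counted from the reactant at its lowest located minimum, by 7.6 kcal/mol.

B: Where does the step lead?

A: The geometry's own level has a -9.0 kcal/mol reaction energy at B3LYP-D3(BJ)/def2-SVP in the gas phase, in electronic energy, between the minima at the two ends of the path.

B: And the reference level?

A: The step has a -6.1 kcal/mol reaction energy at ωB97M-V/def2-TZVP//B3LYP-D3(BJ)/def2-SVP in the gas phase, in electronic energy, between the minima at the two ends of the path.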